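How does an alcohol pass two hydrogens to a carbonyl group with no catalyst, and how high is the climb?

Good question, and the drawing already tells us a lot, so start there: `[CH3:3][OH:7].c1cncc(C[CH:6]=[O:8])c1>>[CH2:3]=[O:7].c1cncc(C[CH2:6][OH:8])c1`. On the left partner, C3 carries O7 and H3 along with two other hydrogens, and O7 carries H7. On the right partner, C6 is the aldehyde carbon, double-bonded to O8, and a methylene group links C6 to the pyridine ring. Now compare the two sides. H3-C3 and O7-H7 break, while H3-C6 and H7-O8 form. C3-O7 rises to a double bond, and C6-O8 drops to a single bond. As drawn, from left to right, this step is an uncatalysed transfer of two hydrogens from an alcohol to a carbonyl group.

Before any numbers, take the view of a forecaster who has only the structures in hand. The forecaster reasoned that both transfers would pass through one cyclic arrangement of C3, O7, H7, O8, C6 and H3. It concluded that the path would run in one stage. The forecaster thought that O7-H7 would lengthen easily and that its cleavage would lead. The transfer of H3 between two carbons was expected to be the costly part, and the forecaster inferred that H3-C3 would break later. The forecaster argued that the carbonyl compound on the right would be less stable than the aldehyde on the left, and it concluded that the step would be uphill and the transition state late. It argued that H3 would find little charge stabilization between two carbons, and it based its guess for the barrier on that.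

Now to the calculation. Unless something else is named, an energy here is an electronic energy at B3LYP-D3(BJ)/def2-SVP in the gas phase and a barrier is counted from the complex of the two partners. The charges are IAO charges and the bond orders are of Wiberg's kind, in the IAO basis.

Where does the transition state lie? The transition state lies at 47% of the stretch of the path in which the bonds change. Turn to H3 and H7 and the atoms around them: the point at 49% of the stretch of the path in which the bonds change has an electronic energy at B3LYP-D3(BJ)/def2-SVP in the gas phase of 33.0 kcal/mol above the complex of the two partners, with 1.31 Å for H3-C6 (bond order 0.51), 1.14 Å for H7-O8 (0.49), 1.38 Å for H3-C3 (0.42), 1.24 Å for O7-H7 (0.38).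

How high is the climb? In the calculation it comes to a barrier of 37.2 kcal/mol at ωB97M-V/def2-TZVP//B3LYP-D3(BJ)/def2-SVP in the gas phase, in electronic energy, above the complex of the two partners, and beside it stands a barrier of 33.3 kcal/mol at B3LYP-D3(BJ)/def2-SVP in the gas phase, in electronic energy, above the complex of the two partners. The blind forecast of 46.0 kcal/mol for the barrier in electronic energy above the complex of the two partners at B3LYP-D3(BJ)/def2-SVP in the gas phase came out 12.7 kcal/mol too high.

How far along are H3-C6, H7-O8, H3-C3 and O7-H7 at the transition state? At the transition state, H3-C6, H7-O8, H3-C3 and O7-H7 are about equally far along. The blind forecast that the transition state would be late does not hold: judged by how far the bond changes have come at the transition state, 51% on average (under 40% early, over 60% late), the transition state is central; the per cent of the stretch says where it lies on the way, which is another measure.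

What of the sequence? The blind forecast that O7-H7 would change before H3-C3 along the path stays open: the calculation does not settle it. The forecast that the path would run in one stage holds: the path runs in one stage.

Now look again at H3-C3 and O7-H7: the point at 98% of the stretch of the path in which the bonds change has an electronic energy at B3LYP-D3(BJ)/def2-SVP in the gas phase of 15.6 kcal/mol above the complex of the two partners, with 1.11 Å for H3-C6 (bond order 0.88), 0.98 Å for H7-O8 (0.78), 1.93 Å for H3-C3 (0.06), 1.69 Å for O7-H7 (0.09). The path goes on beyond the point at 98% of that stretch: the energy there is still 7.4 kcal/mol above the minimum at the product end of the path. Overall the step carries an 8.2 kcal/mol reaction energy at B3LYP-D3(BJ)/def2-SVP in the gas phase, in electronic energy, between the minima at the two ends of the path.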